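The ring of atoms in which the bonds change is built by this reaction: `C[C:2](c1ccccc1)=[N+:7]=[N-:5].[CH:8]#[CH:9]>>C[C@:2]1(c2ccccc2)[N:7]=[N:5][CH:9]=[CH:8]1`. At the transition state the reacting atoms form a ring of five atoms: C2, N7 and N5 of the diazo compound, and C8 and C9 of acetylene. The ring runs C2, N7, N5, C9, C8 and back to C2.

What does each molecule bring to that ring? The diazo compound brings a chain of three atoms, with C2 at one end, N7 in the middle and N5 at the other end. C2 also bears a methyl group and a phenyl group, and no bond to either group changes. As drawn, N7 bears a positive formal charge and N5 a negative one. Acetylene brings two carbons joined by a triple bond, each with one hydrogen.

Which end meets which carbon? C2 meets C8, and N5 meets C9. The two carbons of acetylene are alike as drawn, so the labels C8 and C9 mark no difference in the connectivity of the product. Two bonds form in this step: C2-C8 and N5-C9.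

What happens to the bonds already there? C2-N7 drops to a single bond. C8-C9 drops from a triple bond to a double bond. N7-N5 is drawn as a double bond on both sides of the arrow.

What does the product look like? C2 has four neighbours there: the methyl carbon, the phenyl carbon, N7 and C8. It is a stereocentre as drawn. N5 has two neighbours, N7 and C9, and C8 and C9 each keep their hydrogen. The product as drawn bears no formal charges.

How high is the barrier on the way to this product?

No structure was relaxed in a solvent: each number there rests on single points at the gas-phase geometries and is set against the gas phase; energies are electronic, at B3LYP-D3(BJ)/def2-SVP, the barrier counted from the complex of the two partners; 0.5 kcal/mol or less counts as about the same. The calculation gives a barrier of 15.9 kcal/mol in the gas phase.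

The conductor-like model raises the barrier by 0.3 kcal/mol in acetonitrile and raises it by 0.2 kcal/mol in toluene: both count as about the same as in the gas phase. SMD lowers the barrier by 0.1 kcal/mol in acetonitrile and lowers it by 0.1 kcal/mol in toluene: both count as about the same as in the gas phase. The conductor-like model and SMD lie within 0.5 kcal/mol of each other in the barrier, for each solvent.

Charges are IAO charges. The labelled atoms are C2, N7 and N5 of the diazo compound and C8 and C9 of acetylene; at them C2-C8 and N5-C9 form, C2-N7 drops to a single bond and C8-C9 drops to a double bond. The labelled atoms bear 0.12 e less charge, whatever its sign, at the transition state than at the reactant end of the path. Take 100 steps computed alike whose labelled atoms bear over 0.10 e less charge, signs aside, at the transition state: acetonitrile in the conductor-like model lowers the barrier in 31 of them, leaves it about the same in 37 and raises it in 32; this step is among the 37 with about the same barrier; in SMD acetonitrile leaves this step's barrier about the same.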